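Which bonds have to be made and which broken in `CO[C@@H:5]1[CH:9]=[C:2](Oc2ccccc2)[C:8]1=O>>CO/[CH:5]=[CH:9]\[C:2](Oc1ccccc1)=[C:8]=O`? Read the labels. In the reactant C5, C9, C2 and C8 make up a four-membered ring; C5 carries the methoxy group, C2 the phenoxy group and C8 the carbonyl oxygen. C8-C5 breaks. C8-C2 rises to a double bond, C9-C5 rises to a double bond, and C2-C9 drops to a single bond. Nothing forms between atoms that were apart: one bond is lost outright, and three change their order. The open chain still holds both groups on the same atoms, and C8 keeps its oxygen.

The step drawn here, read from left to right, is an electrocyclic ring opening of a cyclobutenone to a vinylketene.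

What has to be known next? The drawing alone carries no energy. The step runs through a saddle point, and that saddle point and the minima on both sides were optimised at B3LYP-D3(BJ)/def2-SVP. Every other level here is a single point on those geometries. One barrier from one level leaves questions open. How far does the number differ at another level? And which way does each change of level go? Any energy needs its terms fixed: energies are given in electronic energy at B3LYP-D3(BJ)/def2-SVP in the gas phase, unless something else is named, and a barrier is counted from the reactant at its lowest located minimum.

The differences come ahead of the barriers, one level at a time, each counted from the level of the geometry. Begin with a change of both functional and basis set: going from B3LYP-D3(BJ)/def2-SVP to M06-2X/6-311+G(d,p)//B3LYP-D3(BJ)/def2-SVP, in electronic energy in the gas phase, raises the barrier, counted from the reactant at its lowest located minimum, by 3.5 kcal/mol. What does a change of functional do with the basis set kept? Going from B3LYP-D3(BJ)/def2-SVP to PBE0-D3(BJ)/def2-SVP//B3LYP-D3(BJ)/def2-SVP, in electronic energy in the gas phase, raises the barrier, counted from the reactant at its lowest located minimum, by 3.2 kcal/mol. The next level carries that same functional name on another basis set. Going from B3LYP-D3(BJ)/def2-SVP to PBE0-D3(BJ)/def2-TZVP//B3LYP-D3(BJ)/def2-SVP, in electronic energy in the gas phase, raises the barrier, counted from the reactant at its lowest located minimum, by 2.7 kcal/mol. One level remains: going from B3LYP-D3(BJ)/def2-SVP to ωB97M-V/def2-TZVP//B3LYP-D3(BJ)/def2-SVP, in electronic energy in the gas phase, raises the barrier, counted from the reactant at its lowest located minimum, by 4.1 kcal/mol.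

How high, then, does the saddle point stand above the ring at each of these levels? On the geometries optimised at B3LYP-D3(BJ)/def2-SVP, the saddle point's and those of the minima on both sides, the barrier in electronic energy above the reactant at its lowest located minimum in the gas phase comes to 36.6 kcal/mol at B3LYP-D3(BJ)/def2-SVP, 37.7 kcal/mol at B3LYP/6-31G(d), 40.1 kcal/mol at M06-2X/6-311+G(d,p), 39.8 kcal/mol at PBE0-D3(BJ)/def2-SVP, 39.3 kcal/mol at PBE0-D3(BJ)/def2-TZVP and 40.7 kcal/mol at ωB97M-V/def2-TZVP.

What then separates the two ends of the step, `CO[C@@H]1C=C(Oc2ccccc2)C1=O` and `CO/C=C\C(=C=O)Oc1ccccc1`, in energy? The calculation arrives at a reaction energy in electronic energy between the separate, relaxed molecules of the two sides at B3LYP-D3(BJ)/def2-SVP in the gas phase that comes to 2.3 kcal/mol. Single points on those minima return a reaction energy in electronic energy between the separate, relaxed molecules of the two sides at B3LYP/6-31G(d)//B3LYP-D3(BJ)/def2-SVP in the gas phase that comes to 4.9 kcal/mol, and then a reaction energy in electronic energy between the separate, relaxed molecules of the two sides at M06-2X/6-311+G(d,p)//B3LYP-D3(BJ)/def2-SVP in the gas phase that comes to 4.6 kcal/mol. The two levels that share a functional name give a reaction energy in electronic energy between the separate, relaxed molecules of the two sides at PBE0-D3(BJ)/def2-SVP//B3LYP-D3(BJ)/def2-SVP in the gas phase that comes to 7.0 kcal/mol and a reaction energy in electronic energy between the separate, relaxed molecules of the two sides at PBE0-D3(BJ)/def2-TZVP//B3LYP-D3(BJ)/def2-SVP in the gas phase that comes to 6.9 kcal/mol. The remaining level brings a reaction energy in electronic energy between the separate, relaxed molecules of the two sides at ωB97M-V/def2-TZVP//B3LYP-D3(BJ)/def2-SVP in the gas phase that comes to 6.1 kcal/mol.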